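`C1CCC([C@@H:6]([CH:8]=[CH2:7])[S:2][C:5]#[N:4])C1>>C1CCC(/[CH:6]=[CH:8]\[CH2:7][N:4]=[C:5]=[S:2])C1`

`CC(C)(C)[C@@H:6]([CH:8]=[CH2:7])[S:2][C:5]#[N:4]>>CC(C)(C)/[CH:6]=[CH:8]\[CH2:7][N:4]=[C:5]=[S:2]`

The pair shown is made of two reactions of a single class: from left to right as drawn, a [3,3]-sigmatropic rearrangement of an allylic cyanate or thiocyanate to an isocyanate or isothiocyanate each time.

A single group separates the two reactions: the cyclopentyl member carries a five-membered carbon ring on C6, joined through one ring carbon, and the tert-butyl member carries a tert-butyl group on C6, joined through its quaternary carbon. On the left-hand side of each reaction stands an allylic thiocyanate, in which C6 holds S2 and the alkene unit of C8 and C7, while S2 is bonded to the cyano carbon C5. On the right-hand side stands an allylic isothiocyanate, in which C7 is a methylene carbon bonded to N4, and C5 lies between N4 and S2. The right-hand side has the N4-C7 bond, absent on the left-hand side, and the S2-C6 bond is gone. The C8-C7 double bond drops to a single bond, and C6-C8 rises to a double bond. The N4-C5 triple bond drops to a double bond, and C5-S2 rises to a double bond. The changed group is bonded directly to C6 on both sides, and C6 is therefore an atom whose bonds change, with the group attached to it throughout.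

Two reaction energies within 1.0 kcal/mol of each other are too close to call; otherwise the more negative one is named as the lower; neither the kind of energy nor the level changes: each number is an electronic reaction energy at B3LYP-D3(BJ)/def2-SVP; one definition serves both members: right-hand side less left-hand side, taken between the reactant and the product, each at its lowest located minimum; structures are not part of the comparison: reactants and products are the gas-phase ones in both media.

In the gas phase, -11.7 kcal/mol is computed as the reaction energy of the cyclopentyl member, -9.9 kcal/mol as that of the tert-butyl member; the two differ by 1.8 kcal/mol, with the cyclopentyl member the lower.

In a conductor-like polarizable continuum model of toluene the cyclopentyl member shows a reaction energy of -10.4 kcal/mol, the tert-butyl member one of -8.6 kcal/mol; the two differ by 1.8 kcal/mol, with the cyclopentyl member the lower.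

The difference, the tert-butyl member's reaction energy less the cyclopentyl member's, is itself a reaction energy: that of a formal exchange, the tert-butyl member's reaction run forwards and the cyclopentyl member's run backwards.

The cyclopentyl member's reaction energy shifts by +1.3 kcal/mol between the gas phase and the conductor-like model of toluene; the tert-butyl member's shifts by +1.3 kcal/mol; the difference is +1.8 kcal/mol both times: unchanged to the tenth.

In this class, where 205 pairs of 147 reactions are counted, a pair's difference changes by a median of 0.2 kcal/mol, against 1.5 kcal/mol for a reaction energy alone, both as sizes; in eight pairs out of ten the change is 0.5 kcal/mol or less; for the 151 pairs that can be ranked in the gas phase, the ranking in the conductor-like model of toluene is the same in 143, reversed in none and too close to call in 8; this pair was itself counted.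

If a further pair from the class is to be judged, take the difference as it stands in the gas phase and use that value in the conductor-like model of toluene: eight pairs out of ten stay within 0.5 kcal/mol; of the 151 ranked pairs the ranking survives in 143; one reaction energy alone shifts by 1.5 kcal/mol in the median, at least double the 0.2 kcal/mol of a difference; the accuracy of the continuum model is not what these counts test.

The rule holds exactly here: the difference is the same to the tenth at both settings; and the cyclopentyl member keeps the lower reaction energy from the gas phase to the conductor-like model of toluene.

How often such an estimate holds was counted on some computed cases of the class; for further cases it may hold less often.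

With the geometries unchanged, a better level, ωB97M-V/def2-TZVP, gives gas-phase reaction energies of -3.2 kcal/mol for the cyclopentyl member and -1.6 kcal/mol for the tert-butyl member.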